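Read as drawn, `[CH:9]#[N+:7][NH-:5].c1coc([C:6]#[N:8])n1>>c1coc(-[c:6]2[nH:5][n:7][cH:9][n:8]2)n1` carries a hydrogen on C9, a hydrogen on N5 and an oxazole ring on C6. As drawn, from left to right, this step is a 1,3-dipolar cycloaddition of a nitrile imine to a nitrile. On the left stand two molecules. The nitrile imine `[CH:9]#[N+:7][NH-:5]` is a chain of three heavy atoms: C9 is joined to N7 by a triple bond, N7 carries the formal positive charge, and N5, joined to N7 by a single bond, carries the formal negative charge. The nitrile `[N:8]#[C:6]c1ncco1` is an oxazole whose ring carbon between the ring oxygen and the ring nitrogen bears the cyano group, made up of C6 and the terminal atom N8, joined by a triple bond. On the right stands one molecule, `[cH:9]1[n:7][nH:5][c:6](-c2ncco2)[n:8]1`, a triazole joined through C6 to the oxazole ring. Its five-membered ring runs C9, N7, N5, C6, N8 and closes back on C9. The new bonds are C9-N8 and N5-C6. The bonds C9-N7 and N8-C6 are triple on the left and ring bonds of the triazole on the right. The product is drawn as a neutral molecule, its formal charges gone. The comparison is of electronic energies in the gas phase; one set of geometries, optimised at B3LYP-D3(BJ)/def2-SVP, serves both levels; each reaction energy is taken between the separate, relaxed molecules of the two sides. This step's reaction energy is -88.9 kcal/mol at B3LYP-D3(BJ)/def2-SVP and -91.1 kcal/mol at ωB97M-V/def2-TZVP; the shift is -2.2 kcal/mol. Among the 63 steps counted for this class, the shift has a median of -1.9 kcal/mol, eight of ten from -3.8 kcal/mol to -0.7 kcal/mol; this step is among those counted and lies inside that span. On a further step of the class, the reaction energy at ωB97M-V/def2-TZVP is estimated as the one at B3LYP-D3(BJ)/def2-SVP less 1.9 kcal/mol, give or take 1.9 kcal/mol, that span's farthest reach from its median; the margin tells how well the one level can stand in for the other in this class, not how accurate either is. Applied to this step, the rule turns -88.9 kcal/mol into -90.8 kcal/mol (less 1.9 kcal/mol), against -91.1 kcal/mol at ωB97M-V/def2-TZVP, 0.3 kcal/mol away, inside the margin.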